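In `COC(=O)C[C:1]1=[CH:2][CH:5]=[CH:4][C@:8]1(C)[C:9](=O)OC>>COC(=O)C[C:1]1=[C:8](C)[C@@H:4]([C:9](=O)OC)[CH:5]=[CH:2]1`, C9-C4 forms. In the same step, C9-C8 breaks. As drawn, from left to right, this step is a [1,5]-sigmatropic shift of an acyl group around a cyclopentadiene ring.

The reactant is a cyclopentadiene whose five ring carbons run C1, C2, C5, C4, C8 and back to C1. Its two ring double bonds are drawn between C1 and C2 and between C5 and C4. C8 is the one saturated ring carbon and the stereocentre of the reactant. It carries a methyl group and a methyl ester group, whose carbonyl carbon is C9. C1 carries a side chain, a methylene group joined to a second methyl ester. This side chain has no bond among those that change. C2, C5 and C4 each carry one hydrogen.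

C4 and C8 are neighbours in the ring, so C9 passes between two adjacent ring atoms. The carbonyl oxygen and the methoxy group on C9 are drawn the same on both sides of the arrow. Reactant and product are isomers: no atom is gained or lost. The four ring bonds of the diene system change as well. C8-C1 rises to a double bond and C5-C2 rises to a double bond, while C4-C5 drops to a single bond and C2-C1 drops to a single bond.

The product is again a cyclopentadiene, with its double bonds now at C8-C1 and C5-C2. C8 bears the methyl group as its only substituent, and C4 is the new saturated ring carbon and stereocentre, bearing the ester group and one hydrogen.

Both barriers count from the reactant at its lowest located minimum, at B3LYP-D3(BJ)/def2-SVP in the gas phase, with geometries and harmonic frequencies of that level; in this class one molecule passes through the saddle point. The energy that vibrations keep at absolute zero, the zero-point energy, differs between starting point and saddle point: that difference is added. 28.6 kcal/mol in electronic energy, 27.1 kcal/mol with zero-point energy: a correction of -1.5 kcal/mol. 145 reactions counted for the class: a median correction of -1.0 kcal/mol, four in five between -1.5 kcal/mol and -0.8 kcal/mol. Taking 1.0 kcal/mol off the electronic barrier of each of these reactions gave the one with zero-point energy to within 0.5 kcal/mol in at least four cases in five: the margin to keep. Here: 28.6 kcal/mol less 1.0 kcal/mol leaves 27.6 kcal/mol, against 27.1 kcal/mol computed: 0.5 kcal/mol apart, inside the margin.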